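Let us start with what is drawn. The dipole `[O-:4][N+:9]#[C:2]C(F)(F)F` carries a trifluoromethyl group on C2, and C2 is tied through N9 to the oxide oxygen O4. The quinone `O=C1C=CC(=O)[C:6](Cl)=[CH:7]1` has a chlorine on C6 and a hydrogen on C7, and each of these two carbons sits next to a carbonyl group. In the product `O=C1C=CC(=O)[C@:6]2(Cl)[O:4][N:9]=[C:2](C(F)(F)F)[C@H:7]12` a ring of five atoms is fused to the six-membered dione ring. C2-C7 forms and O4-C6 forms, both in the same step.

How high is the climb? The forecaster reasoned that the trifluoromethyl group makes the dipole electron-poor and that the two carbonyl groups make the quinone electron-poor as well. Such a pair would be a poor frontier-orbital match, which should push the barrier up against a simple alkene. The forecaster thought that the quinone double bond is nevertheless a very reactive partner, so it expected a barrier of middling height. For the reaction energy the forecaster argued that two pi bonds are traded for two sigma bonds, which should release a lot of energy. It expected the lost conjugation with the carbonyl groups to trim that release somewhat.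

Before any number goes on the board, the convention: energies are given in electronic energy at ωB97M-V/def2-TZVP//B3LYP-D3(BJ)/def2-SVP in the gas phase, unless something else is named, and a barrier is counted from the separated molecules. For this saddle point we write down a barrier in electronic energy above the separated molecules at ωB97M-V/def2-TZVP//B3LYP-D3(BJ)/def2-SVP in the gas phase that comes to 11.1 kcal/mol. On that height, the blind forecast of 13.0 kcal/mol for the barrier in electronic energy above the separated molecules at ωB97M-V/def2-TZVP//B3LYP-D3(BJ)/def2-SVP in the gas phase came out 1.9 kcal/mol too high, which counts as a hit. The other side of the profile shows a reaction energy of -45.8 kcal/mol in electronic energy between the separate, relaxed molecules of the two sides at ωB97M-V/def2-TZVP//B3LYP-D3(BJ)/def2-SVP in the gas phase. The blind forecast of -38.0 kcal/mol for the reaction energy in electronic energy between the separate, relaxed molecules of the two sides at ωB97M-V/def2-TZVP//B3LYP-D3(BJ)/def2-SVP in the gas phase came out 7.8 kcal/mol too high.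

Now we change the kind of energy and keep the saddle point. With zero-point energy, going from electronic energy to electronic energy with zero-point energy at B3LYP-D3(BJ)/def2-SVP in the gas phase moves the barrier, counted from the separated molecules, by 0.4 kcal/mol, which counts as about the same. One kind further, going from electronic energy to enthalpy at B3LYP-D3(BJ)/def2-SVP in the gas phase moves the barrier, counted from the separated molecules, by 0.1 kcal/mol, which counts as about the same. The free energy of activation is the difference in free energy between the transition state and the chosen starting point, and it is the quantity that enters the rate constant. Here the calculation gives a barrier in free energy (low modes after Grimme, 1 M) above the separated molecules at ωB97M-V/def2-TZVP//B3LYP-D3(BJ)/def2-SVP in the gas phase that comes to 23.9 kcal/mol.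

Last, we move the starting point of the count. The two partners form a complex on their way in, and from there we find a barrier in electronic energy above the complex of the two partners at ωB97M-V/def2-TZVP//B3LYP-D3(BJ)/def2-SVP in the gas phase that comes to 15.9 kcal/mol.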